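Student: How high is the barrier when `[H]/N=C(\CNC=O)NN` splits into `[H]/N=C1/CN1` and `NNC=O`, and what does the saddle point look like?

Let me begin with what a forecaster had in hand when asked this blind. It saw the drawn structures, the list of bonds that change, the method and the medium. It saw no energy and no distance from the calculation.

With labels the reaction is `[H]/N=[C:6](\C[NH:2][CH:8]=O)[NH:4]N>>[H]/N=[C:6]1/C[NH:2]1.N[NH:4][CH:8]=O`. Read the drawing slowly. In the reactant the formyl carbon C8 is bonded to N2, and the carbon C6 is bonded to N4 of the hydrazino group. A methylene group links N2 and C6. In the products N4-C8 forms and N2-C6 forms. The bond N2-C8 breaks, and N4-C6 breaks. The new bond between N2 and C6 closes a ring of three atoms, made of N2, C6 and the methylene carbon. The four reacting atoms themselves form a ring of four atoms at the transition state.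

Now the reasoning from the structures alone. The forecaster pictured all four atoms partly bonded in that small loop, and it reasoned that orbital overlap at both carbons would be poor. It expected the three-membered ring with its exocyclic imine to be a costly product. The forecaster argued that the lone pair of the hydrazino nitrogen N4 stabilises the reactant by conjugation with the imine double bond, and that this stabilisation would vanish when N4 departs. The forecaster judged that the formylated hydrazine product would not make up for these costs. It therefore expected a step that climbs steeply in energy, with a very high barrier. From that climb the forecaster inferred that the transition state should look like the products. The new bond to C6 should then already be fairly short, and the breaking bond from C6 to N4 should be long.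

Now the calculation, geometry first. The saddle point shows N4-C8 at 1.60 Å and N2-C6 at 1.62 Å and N2-C8 at 1.72 Å and N4-C6 at 1.75 Å at the transition state. For what follows, charges are IAO charges and bond orders are Wiberg bond orders in the IAO basis, at B3LYP-D3(BJ)/def2-SVP on the data set's geometries. On how far the two forming bonds have come: N4-C8 has made 60% of its change in bond order at the transition state, and N2-C6 has made 60% of its change in bond order. For the two breaking bonds, N2-C8 has made 51% of its change in bond order, and N4-C6 has made 52% of its change in bond order. Over the whole set, the four forming and breaking bonds have made 56% of their change in bond order on average.

A word on conventions is needed for the energies: energies are given in electronic energy at B3LYP-D3/TZVP in the gas phase, unless something else is named, and a barrier is counted from the reactant as the data set optimised it on its own. The energies are the RGD1 data set's own, at B3LYP-D3/TZVP; the set assigned the saddle point to this reaction with a trained classifier and reports no path followed from it at a DFT level; bond orders and charges are ours, at B3LYP-D3(BJ)/def2-SVP on the data set's geometries. The calculation gives a 94.4 kcal/mol barrier in electronic energy at B3LYP-D3/TZVP in the gas phase (above the reactant as the data set optimised it on its own). Between the two sides it gives a reaction energy of 51.5 kcal/mol in electronic energy at B3LYP-D3/TZVP in the gas phase (between the molecules of the two sides, each as the data set optimised it on its own). For the back reaction it gives a 42.8 kcal/mol reverse barrier in electronic energy at B3LYP-D3/TZVP in the gas phase (above the separate products, each as the data set optimised it on its own).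

That leaves the four verdicts, item by item. On the height of the climb, the blind forecast of 60.0 kcal/mol for the barrier in electronic energy at B3LYP-D3/TZVP in the gas phase (above the reactant as the data set optimised it on its own) came out 34.4 kcal/mol too low. On the character of the saddle point, the blind forecast that the transition state would be late does not hold: the transition state is central. On the ring-closing bond, the blind forecast of 1.85 Å for N2-C6 at the transition state came out 0.23 Å too long. On the bond to the departing nitrogen, the forecast of 2.05 Å for N4-C6 came out 0.30 Å too long.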